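Take nothing on trust here, least of all a tidy drawing. In `C[C@@H:6](C/[N:1]=[CH:3]/N)[O:5]O>>C[C@H:6]1C[N:1]1[C@H:3](N)[O:5]O`, C6-N1 forms, C3-O5 forms and C6-O5 breaks. C3-N1 drops to a single bond. Check each atom against the structures. In the reactant C6 carries a methyl group, a methylene link to N1 and the oxygen O5, and O5 is bonded to a second oxygen, which bears the hydrogen. C3 carries an amino group and is doubly bonded to N1. In the product O5 stands on C3 with its second oxygen, and C3 keeps the amino group. The product also holds a three-membered ring of two carbons and one nitrogen. The new bond C6-N1 closes it. At the transition state the reacting atoms form a ring of four atoms: C6, N1, C3 and O5.

The drawn ends tell us which bonds change and nothing about the way between them, so every claim on that way needs a number. Before any number, the terms: energies are given in electronic energy at B3LYP-D3(BJ)/def2-SVP in the gas phase, unless something else is named, and a barrier is counted from the minimum at the reactant end of the path. For the bonds, the bond orders are of Wiberg's kind, in the IAO basis and the charges are IAO charges.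

Where does the transition state lie? The transition state comes at 51% of the stretch of the path in which the bonds change. Is that one measure enough? Judged by how far the bond changes have come at the transition state, 62% on average (under 40% early, over 60% late), the transition state is late; the per cent of the stretch says where it lies on the way, which is another measure.

And C6-N1, C3-O5 and C6-O5: how long are they, and what bond order do they carry, in the middle of the stretch? 50% into the stretch of the path in which the bonds change, the electronic energy at B3LYP-D3(BJ)/def2-SVP in the gas phase stands at 73.7 kcal/mol above the minimum at the reactant end of the path; C6-N1 is 2.24 Å long (bond order 0.36), C3-O5 is 1.53 Å long (0.72), C6-O5 is 2.08 Å long (0.31).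

How high is the barrier? The calculation arrives at a barrier in electronic energy above the minimum at the reactant end of the path at B3LYP-D3(BJ)/def2-SVP in the gas phase that comes to 73.7 kcal/mol. Beside it stands a barrier in electronic energy above the minimum at the reactant end of the path at ωB97M-V/def2-TZVP//B3LYP-D3(BJ)/def2-SVP in the gas phase that comes to 75.0 kcal/mol.

Do the bonds change together or one after the other? Along the path C6-N1 lags behind C3-O5, and along the path C6-N1 lags behind C6-O5. Which numbers stand behind that claim? C6-N1 reaches half of its change at 59% of the stretch of the path in which the bonds change; C3-O5 reaches half of its change at 29% of that stretch; C6-O5 reaches half of its change at 40% of that stretch. Along the path the bonds change in one stage.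

Now back to C6-O5 and C6-N1: how much of the old bond is left, and how long is the new one, at the close of the stretch? 99% into the stretch of the path in which the bonds change, the electronic energy at B3LYP-D3(BJ)/def2-SVP in the gas phase stands at 45.7 kcal/mol above the minimum at the reactant end of the path; C6-N1 is 1.71 Å long (bond order 0.84), C3-O5 is 1.43 Å long (0.90), C6-O5 is 2.44 Å long (0.02). At 99% of that stretch the path is not yet at its end: the energy there lies 24.0 kcal/mol above the minimum at the product end of the path. For the whole step, the calculation has a reaction energy in electronic energy between the minima at the two ends of the path at B3LYP-D3(BJ)/def2-SVP in the gas phase that comes to 21.7 kcal/mol.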